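`O=[c:1]1[o:6][n:9][c:2](-[c:4]2ccco2)[o:7]1`

The question: which bonds change in this step, and how is its energy stated for the two sides? At C2 of the reactant sits a furan ring, joined through its carbon C4, and at C1 sits a carbonyl oxygen; next to C1 and C2 stands O7, the ring oxygen between them, and O6 is bonded to C1 on one side and N9 on the other. The step as drawn is `O=[c:1]1[o:6][n:9][c:2](-[c:4]2ccco2)[o:7]1>>O=[C:1]=[O:6].c1co[c:4]([N:9]=[C:2]=[O:7])c1`.

As drawn, from left to right, this step is a loss of carbon dioxide from a dioxazolone to an isocyanate (the Lossen type).

The reactant, `O=[c:1]1[o:6][n:9][c:2](-[c:4]2ccco2)[o:7]1`, is a single molecule: a heterocycle of five ring atoms that carries a furan ring as its one substituent. The product side holds two molecules, carbon dioxide, `O=[C:1]=[O:6]`, and the isocyanate, `[O:7]=[C:2]=[N:9][c:4]1ccco1`, whose nitrogen bears the furan ring. On the product side N9-O6 is gone, C1-O7 is gone, and C4-C2 is gone. One new bond stands in their place: C4-N9 forms, which puts the furan ring on nitrogen where the reactant has it on carbon. C2-O7 rises to a double bond, and O6-C1 rises to a double bond. C1, O6 and the carbonyl oxygen make up the carbon dioxide, and C4, N9, C2 and O7 make up the isocyanate chain. No reacting atom carries a hydrogen.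

Geometries, harmonic frequencies and energies are all computed at B3LYP-D3(BJ)/def2-SVP in the gas phase; throughout this class one molecule becomes two; for both reaction energies the reactant side's energy is taken off the product side's: a difference between the separate, relaxed molecules of the two sides. The electronic reaction energy of this step, -43.0 kcal/mol, becomes -45.7 kcal/mol with zero-point energy: the correction amounts to -2.7 kcal/mol. Zero-point energy is what vibrations hold even at absolute zero; two molecules made from one have fewer vibrations together than the one had. Leaving the class aside and counting all 8,144 computed steps in which one molecule becomes two, none larger than 24 non-hydrogen atoms, the middle one of the corrections is -3.8 kcal/mol; four in five stay between -5.0 kcal/mol and -2.4 kcal/mol; without a class to go by, the estimate is the electronic reaction energy less 3.8 kcal/mol, give or take 1.4 kcal/mol. Set apart as this class, 256 counted steps show a median correction of -2.6 kcal/mol, with -2.8 kcal/mol to -2.5 kcal/mol for four in five; this step's own correction lies inside that range. The reaction energy with zero-point energy of a further step of this class is estimated by its electronic reaction energy less 2.6 kcal/mol, the margin being 0.2 kcal/mol (how far that range reaches from its median); a margin here is on the correction alone, not on the reaction energy's own accuracy. This step by the coarser rule: -46.8 kcal/mol, against -45.7 kcal/mol from the calculation, a gap of 1.1 kcal/mol, inside that rule's margin of 1.4 kcal/mol. By the class's median, -43.0 kcal/mol less 2.6 kcal/mol, the estimate for this step is -45.6 kcal/mol: a gap of 0.1 kcal/mol to the computed -45.7 kcal/mol, inside the class's margin of 0.2 kcal/mol; on this step the class's rule is the closer of the two.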